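Which bonds change in `COC(=O)c1ccc([C:4]#[N+:5][CH-:6][C:3](C(F)(F)F)=[CH2:7])cc1>>COC(=O)c1ccc([C:4]2=[N:5][CH:6]=[C:3](C(F)(F)F)[CH2:7]2)cc1`, and what does the barrier of this step come to?

Among the bonds as drawn, C4-C7 forms, and the atoms of C4-N5, C3-C7 and C6-C3 stay joined, each pair with a change of multiplicity. The step drawn here, read from left to right, is a 1,5-electrocyclisation of a C-vinyl nitrile ylide.

The reactant is an open chain of five reacting atoms: C4, N5, C6, C3 and C7. C4 is joined to N5 by a triple bond and carries a benzene ring, and that ring bears a methyl ester group in the para position. N5 has the formal positive charge. C6, which bears one hydrogen, has the formal negative charge. C3 bears a trifluoromethyl group and is joined to C7, a methylene end, by a double bond.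

In the product, the new bond C4-C7 closes a five-membered ring that holds one nitrogen. C4-N5, a triple bond in the reactant, is a double bond in this ring. C3-C7 drops to a single bond, and C6-C3 rises to a double bond. C7 is now a ring methylene between C3 and C4. The formal charges on N5 and C6 are gone, and the product is drawn neutral.

Gas phase, electronic energies, barriers from the reactant at its lowest located minimum; the geometries come from B3LYP-D3(BJ)/def2-SVP. This step's barrier is 12.9 kcal/mol at B3LYP-D3(BJ)/def2-SVP and 9.0 kcal/mol at ωB97M-V/def2-TZVP: it moves by -3.9 kcal/mol. The median move among 145 steps of its class computed alike is -2.7 kcal/mol; eight of ten moves range from -3.6 kcal/mol to -2.0 kcal/mol: this step lies under the lower end of that span. For a next step computed alike expect the barrier at ωB97M-V/def2-TZVP within 0.9 kcal/mol of its barrier at B3LYP-D3(BJ)/def2-SVP plus the class's median: in eight of ten cases or more a counted step stayed within the allowance. Taken as it is, this step's barrier at B3LYP-D3(BJ)/def2-SVP misses the one at ωB97M-V/def2-TZVP by 3.9 kcal/mol; counting the median in, the sum is 10.2 kcal/mol, the distance 1.2 kcal/mol: outside the allowance. This step does not belong to the 145 steps counted.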